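The bonds at stake in `C[Si](C)(C)[C:2]#[CH:8].C[S:3][OH:5]>>C[Si](C)(C)[C:2](=[CH2:8])[S@:3](C)=[O:5]` are C8-H5 and C2-S3, which form, and O5-H5, which breaks. The step drawn here, read from left to right, is a syn addition of a sulfenic acid to an alkyne over five centres, giving the vinyl sulfoxide. Partner A is `[CH:8]#[C:2][Si](C)(C)C`, which bears C2 and C8, and partner B is `C[S:3][OH:5]`, which bears H5, S3 and O5.

The drawing settles a good deal. C2 carries a silicon atom with its three methyl groups, and C8 is the terminal carbon, with one hydrogen of its own. In the other molecule, S3 carries a methyl group and is joined to O5, and O5 carries H5. On the right of the arrow, C2 holds both silicon and sulfur, and C8 holds two hydrogens, one of which is the former H5. Both ends of the alkyne are engaged, and the hydrogen and the sulfur reach different carbons. C8-C2 is drawn triple on the left and double on the right, and the sulfur-oxygen link is drawn single on the left and double on the right.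

By bond order is meant the Wiberg bond order in the IAO basis, by charge the IAO charge, at B3LYP-D3(BJ)/def2-SVP. The drawing leaves several questions open. Does the change pass through an intermediate? How far has each bond come at the saddle point? Which partner gives up electrons? What does it cost to bend each partner into shape?

In the calculation, the path runs in one stage, and the saddle point is central. The optimised saddle point has lengths of 1.37 Å for C8-H5 and 2.47 Å for C2-S3 and 1.22 Å for O5-H5 at the transition state. The new bonds finish with a C8-H5 distance of 1.10 Å at the product end of the path and a C2-S3 distance of 1.84 Å. The bond being broken starts from an O5-H5 distance of 0.98 Å at the reactant end of the path.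

The next measure is bond order. C8-H5 has covered 46% of the way to its product bond order at the transition state, C2-S3 has covered 43% of the way to its product bond order, and O5-H5 has covered 46% of the way to its product bond order. C8-H5, C2-S3 and O5-H5 are about equally far along at the transition state, and the calculation assigns a synchronicity of 0.98 at the transition state. The link between the two alkyne carbons appears as C8-C2 with a bond order of 2.34 at the transition state.

Now the electrons. Partner B has given up 0.12 e of charge at the transition state, and partner A has taken up 0.12 e of charge at the transition state. At the sulfur, the path runs from S3 with a charge of 0.33 e at the reactant end of the path to S3 with a charge of 0.61 e at the transition state. The terminal carbon has C8 with a charge of -0.20 e at the reactant end of the path and C8 with a charge of -0.31 e at the transition state.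

The remaining questions concern energy. Here the level is ωB97M-V/def2-TZVP//B3LYP-D3(BJ)/def2-SVP in the gas phase, energies are told in electronic energy and a barrier is measured from the complex of the two partners, save where something else is named. Bending the partners has its price: the electronic distortion energy of partner B at B3LYP-D3(BJ)/def2-SVP in the gas phase, 26.1 kcal/mol, is larger than that of partner A, 16.4 kcal/mol. Against this cost stands an electronic interaction energy of -35.7 kcal/mol between the two distorted partners at the transition state at B3LYP-D3(BJ)/def2-SVP in the gas phase.

How high is the climb? The calculation gives a barrier that comes to 21.7 kcal/mol above the complex of the two partners, in electronic energy at ωB97M-V/def2-TZVP//B3LYP-D3(BJ)/def2-SVP in the gas phase. Where does the step end? The path ends with a reaction energy of -17.6 kcal/mol between the minima at the two ends of the path, in electronic energy at ωB97M-V/def2-TZVP//B3LYP-D3(BJ)/def2-SVP in the gas phase.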